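The trifluoromethyl member: `CC(C)/[CH:8]=[S+:6]/[O-:7].C/[CH:1]=[CH:5]/C(F)(F)F>>CC(C)[C@H:8]1[S:6][O:7][C@@H:1](C)[C@@H:5]1C(F)(F)F`. The 2-furyl member: `CC(C)/[CH:8]=[S+:6]/[O-:7].C/[CH:1]=[CH:5]/c1ccco1>>CC(C)[C@@H:8]1[S:6][O:7][C@H:1](C)[C@H:5]1c1ccco1`.

Taken from left to right as drawn, the one reaction is a 1,3-dipolar cycloaddition of a sulfine (a thiocarbonyl oxide) to an alkene and so is the other.

Both reactions start from the same sulfine, which carries an isopropyl group on its carbon, C8, with S6 and O7 as the next two atoms of the chain. Its partner on the left-hand side is an alkene in each case, with C1 and C5 as the two alkene carbons and a methyl group on C1. The right-hand side of each reaction is a single molecule, a ring of five atoms running C8, S6, O7, C1, C5 and back to C8. Two bonds are new there: C8-C5 forms and O7-C1 forms. The left-hand side has two double bonds that the right-hand side lacks: C8-S6 drops to a single bond, and C5-C1 drops to a single bond. The positive charge on S6 and the negative charge on O7 are gone as well. The one group that changes sits on C5. In the trifluoromethyl member it is a trifluoromethyl group, and in the 2-furyl member a 2-furyl group. On the left-hand side this group stands on an alkene carbon, and on the right-hand side on a ring carbon, so on both sides it sits directly on an atom whose bonds change.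

A difference of 1.0 kcal/mol or less is too close to call; above that, the lower reaction energy is the more negative or less positive one; the reaction energies compared come from the single level B3LYP-D3(BJ)/def2-SVP, for the gas phase; the structures of reactants and products were optimised once, at B3LYP-D3(BJ)/def2-SVP, and their harmonic frequencies come from that level too; one definition serves both members: right-hand side less left-hand side, taken between the separate, relaxed molecules of the two sides; free energy is meant at 298.15 K, with each molecule as an ideal gas at 1 atm; two molecules end as one in both reactions: translation and rotation are given up for vibration, a loss of entropy that the free energy counts and the electronic energy does not.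

In electronic energy the reaction energy of the trifluoromethyl member is -48.3 kcal/mol and that of the 2-furyl member -42.0 kcal/mol; the difference comes to 6.3 kcal/mol, and the lower value belongs to the trifluoromethyl member.

The trifluoromethyl member has a reaction energy of -29.1 kcal/mol in free energy, the 2-furyl member one of -23.8 kcal/mol: a difference of 5.3 kcal/mol, and the trifluoromethyl member lies lower.

The 2-furyl member's reaction energy less the trifluoromethyl member's equals the energy of an exchange on paper, in which the 2-furyl member's reaction runs forwards and the trifluoromethyl member's backwards.

The shifts from electronic energy to free energy are +19.2 kcal/mol (the trifluoromethyl member) and +18.2 kcal/mol (the 2-furyl member); the difference reads +6.3 kcal/mol in electronic energy and +5.3 kcal/mol in free energy and so changes by 1.0 kcal/mol.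

In this class, where 480 pairs of 376 reactions are counted, the median shift of a reaction energy is 18.6 kcal/mol in size, the median change of a difference 0.5 kcal/mol; eight in ten differences change by 1.0 kcal/mol or less; a lower member can be named in electronic energy in 374 pairs: in free energy the same member is lower in 337, the other in none, and the call is too close in 37; this pair is part of that count.

Looking ahead to the next pair of this class, no correction is applied: the difference in electronic energy is taken over in free energy, and eight times out of ten that misses by 1.0 kcal/mol or less; of the 374 ranked pairs the ranking survives in 337; one reaction energy alone shifts by 18.6 kcal/mol in the median, at least double the 0.5 kcal/mol of a difference; the 1.0 kcal/mol reflects how the differences scatter, not how accurate the harmonic treatment is.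

This pair's own difference changes by 1.0 kcal/mol between the two settings, within the rule's 1.0 kcal/mol; the ranking is the same both times: the trifluoromethyl member lies lower in electronic energy and in free energy.

How often such an estimate holds was counted on some computed cases of the class; for further cases it may hold less often.

Oxidised sulfur needs a larger basis than def2-SVP. On the same geometries the more reliable ωB97M-V/def2-TZVP gives electronic reaction energies of -39.1 kcal/mol for the trifluoromethyl member and -35.6 kcal/mol for the 2-furyl member.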